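Three bonds are at stake in this reaction: `[C@@H](Oc1nc(ncc1[CH:1]=[O:4])Nc1ccc(S(=O)(=O)N)cc1)(C)CC.C1C[C@@H]([C:6](=O)[OH:3])[N:11](C1)/[CH:8]=[CH:10]\C>>C1CC/[N+:11](=[CH:8]/[C@H:10]([C@@H:1](c2cnc(Nc3ccc(S(=O)(N)=O)cc3)nc2O[C@H](C)CC)[OH:4])C)[C@@H]1[C:6]([O-:3])=O`. C1-C10 forms, O4-H3 forms, and H3-O3 breaks.

The drawing shows an addition of a proline enamine to an aldehyde.

The structures show the atoms involved. C1 is the carbonyl carbon of the substrate and O4 its aldehyde oxygen. C10 is the methyl-bearing carbon of the propanal proline enamine, and H3 stands on O3 in its carboxylic acid group. C8-C10 turns into a single bond, N11-C8 becomes double, and C1-O4 turns into a single bond. In the product, N11 bears a formal positive charge and O3 a formal negative one.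

How high is the barrier to this step? Which kind of energy is meant, and from which zero is the count made?

Here, gas-phase electronic energy is meant, measured from the separate molecules, unless noted. The neural network potential OrbMol v2 provided both geometries and energies. In the calculation, the saddle point of this step carries a barrier of 6.7 kcal/mol, in electronic energy, above the separated molecules. The barrier comes from a single initial conformer.

What becomes of this number when bare electronic energy gives way to free energy? In the treatment of low modes after Grimme, the entropy of each vibration lies between that of a harmonic oscillator and that of a free rotor, the softer vibrations coming closer to the rotor, while zero-point energy and enthalpy stay harmonic. For this step, free energy (1 atm, 298 K, Grimme's treatment of low modes) in place of electronic energy raises the barrier counted from the separated molecules by 16.6 kcal/mol. That kind of energy assigns the saddle point a barrier of 23.3 kcal/mol, in free energy, above the isolated molecules.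

The other question is the zero. The two reactants can be counted apart, as above, or in contact with each other as one minimum. How far do the two counts differ? For the partners in contact, the calculation gives a barrier of 15.0 kcal/mol, in electronic energy, above the complex of the two partners. Put side by side, counting from the complex of the two partners instead of the separate molecules puts 8.3 kcal/mol on the electronic barrier. Beside these stands a barrier of 17.5 kcal/mol, in free energy, above the complex of both partners.

Where does the step lead? This step has a 1.2 kcal/mol reaction energy, in electronic energy, from one end of the path to the other (the zero here is the complex, not the separate molecules). The potential aims to copy ωB97M-V with def2-TZVPD. One shift fitted to DFT on like steps lowered the energy of the saddle point by three tenths of a kcal/mol. The electronic energies hold no zero-point energy, and a hydrogen moves in this step.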